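`c1ccc([C:9]#[N+:3][CH2-:5])cc1.FC(F)(F)OC[C:1]#[CH:6]>>FC(F)(F)OC[C:1]1=[CH:6][C:9](c2ccccc2)=[N:3][CH2:5]1`

`c1ccc([C:9]#[N+:3][CH2-:5])cc1.FC(F)(F)C[C:1]#[CH:6]>>FC(F)(F)C[C:1]1=[CH:6][C:9](c2ccccc2)=[N:3][CH2:5]1`

The two reactions drawn here belong to one class: read from left to right, each is a 1,3-dipolar cycloaddition of a nitrile ylide to an alkyne.

One change separates the two drawings, and it sits on the alkyne: the trifluoromethoxy member has a trifluoromethoxy group on the methylene next to the triple bond, and the trifluoromethyl member has a trifluoromethyl group on that same methylene. So the trifluoromethoxy member has an oxygen atom between the methylene and the carbon with the three fluorines, and the trifluoromethyl member has a direct carbon-carbon bond there.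

The ylide is the same molecule in both: a phenyl ring on C9, C9 triple-bonded to N3, which carries the formal plus charge, and N3 bonded to C5, a methylene end with the formal minus charge. Each alkyne is terminal: C6 is the end carbon with its hydrogen, and C1 is the inner carbon, bonded to the methylene.

In both members two bonds form, C9-C6 and C5-C1, and no bond breaks. C6-C1, a triple bond in the alkyne, is a double bond in the product. The ylide's carbon-nitrogen triple bond is drawn double in the product, and the formal charges are gone.

C1 takes on a new bond, and the methylene is next to it, so the changed group is one atom further off, its first atom two bonds from C1.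

Each product is a neutral five-membered ring of C1, C6, C9, N3 and C5, with the phenyl ring on C9 and the substituted methylene on C1.

A gap is called only where it is larger than 1.0 kcal/mol; the two barriers have one kind of zero: the separated molecules; the numbers compared are electronic energies in the gas phase; one set of geometries, from B3LYP-D3(BJ)/def2-SVP, serves both levels.

At B3LYP-D3(BJ)/def2-SVP, the trifluoromethoxy member has a barrier of 2.2 kcal/mol and the trifluoromethyl member one of 4.6 kcal/mol, a gap of 2.4 kcal/mol with the trifluoromethoxy member as the lower.

At ωB97M-V/def2-TZVP one finds a barrier of 5.4 kcal/mol for the trifluoromethoxy member and of 7.4 kcal/mol for the trifluoromethyl member, a gap of 2.0 kcal/mol with the trifluoromethoxy member as the lower.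

Set against B3LYP-D3(BJ)/def2-SVP, ωB97M-V/def2-TZVP moves the trifluoromethoxy member's barrier by +3.2 kcal/mol and the trifluoromethyl member's by +2.8 kcal/mol: the gap (the trifluoromethyl member's barrier less the trifluoromethoxy member's) goes from +2.4 kcal/mol to +2.0 kcal/mol and so moves by 0.4 kcal/mol.

For the 136 pairs counted in this class, which 153 reactions make up, barriers move by 2.8 kcal/mol in the median, gaps by 0.5 kcal/mol, each taken without its sign; in eight of ten pairs the gap moves by 0.7 kcal/mol at most; 99 of the pairs have a gap that is called at B3LYP-D3(BJ)/def2-SVP: at ωB97M-V/def2-TZVP the order is kept in 71 of these, turned round in none and too close to call in 28; this pair is among those counted.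

For a further pair of this class, carry the gap over from B3LYP-D3(BJ)/def2-SVP to ωB97M-V/def2-TZVP unchanged and allow 0.7 kcal/mol, which covers eight cases of ten; against a gap's 0.5 kcal/mol, a barrier's own median move is 2.8 kcal/mol: twice as much or more; these numbers leave aside how near either level comes to the truth.

This pair's own move of the gap, 0.4 kcal/mol, lies within the 0.7 kcal/mol of eight in ten; and the order stands: the lower barrier is the trifluoromethoxy member's at B3LYP-D3(BJ)/def2-SVP and at ωB97M-V/def2-TZVP.

How often such an estimate holds was counted on some computed cases of the class; for further cases it may hold less often.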